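`C[C:8]1(C)[CH:7]=[C:5](c2ccc([N+](=O)[O-])cc2)[CH:9]=[CH:3][S:6]1`

Two methyl groups sit on C8, the saturated ring carbon, whose neighbours in the six-membered ring are S6 and C7. C7 bears one hydrogen and is doubly bonded to C5, and C5 carries a phenyl ring with a nitro group para to the point of attachment. C5 is singly bonded to C9, which bears one hydrogen and is doubly bonded to C3. C3 bears one hydrogen as well and is singly bonded to S6, and S6 carries no substituent beyond its two ring bonds. The reaction as drawn is `C[C:8]1(C)[CH:7]=[C:5](c2ccc([N+](=O)[O-])cc2)[CH:9]=[CH:3][S:6]1>>C[C:8](C)=[CH:7]/[C:5](c1ccc([N+](=O)[O-])cc1)=[CH:9]\[CH:3]=[S:6]`. As drawn, from left to right, this step is a six-electron ring opening of a 2H-thiopyran, in which the bond from sulfur to the saturated ring carbon breaks, to an open-chain thiocarbonyl compound with a cis middle double bond. S6-C8 breaks, and the ring is gone. C7-C5 drops to a single bond, and C9-C3 drops to a single bond. C8-C7 rises to a double bond, C5-C9 rises to a double bond, and S6-C3 rises to a double bond. What is new in the open chain is a thiocarbonyl end, where S6 is bonded to C3 alone, and an alkene end, where C8 bears its two methyl groups and a double bond to C7. The nitrophenyl group on C5 now stands on the middle double bond of a chain of three double bonds, with C7 as the other carbon neighbour of C5. The geometries come from B3LYP-D3(BJ)/def2-SVP; the barriers, electronic energies in the gas phase, count from the reactant at its lowest located minimum. This step's barrier reads 21.9 kcal/mol at B3LYP-D3(BJ)/def2-SVP and 22.2 kcal/mol at B3LYP-D3(BJ)/def2-TZVP, a move by +0.3 kcal/mol. In its class 290 steps are computed alike, median move +0.3 kcal/mol; between +0.1 kcal/mol and +0.7 kcal/mol fall eight of ten moves: this step lies inside that span. At +0.3 kcal/mol the class's median move adds little, so the allowance matters most; for a next step of this class computed alike, add the class's median to its barrier at B3LYP-D3(BJ)/def2-SVP and allow 0.4 kcal/mol either way for the barrier at B3LYP-D3(BJ)/def2-TZVP: the sum lay that near in eight of ten or more of the steps counted. The bare distance between this step's two barriers is 0.3 kcal/mol; the sum with the median is 22.2 kcal/mol, 0.0 kcal/mol the distance left: within the allowance. This step belongs to the 290 steps counted. B3LYP-D3(BJ)/def2-TZVP puts this step's barrier too low: on the same geometries ωB97M-V/def2-TZVP gives 30.3 kcal/mol.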